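Before anything else, I look at what hangs on the atoms that react in `CC[c:2]1[n:7][n:3](C)[c:6](=O)[o:9]1>>CC[C:2]#[N+:7][N-:3]C.O=[C:6]=[O:9]`. C2 carries an ethyl group, attached through its methylene end. N3 carries a methyl group. C6 carries a carbonyl oxygen, the one oxygen of the reactant without a label. N7 and O9 carry nothing beyond their ring neighbours. The left side is one molecule, `CC[c:2]1[n:7][n:3](C)[c:6](=O)[o:9]1`, and the right side is two molecules, `CC[C:2]#[N+:7][N-:3]C` and `O=[C:6]=[O:9]`. The reactant is a five-membered ring with three substituents: an ethyl group, a methyl group and a carbonyl oxygen. Going round the ring by label, C2 is bonded to N7, N7 to N3, N3 to C6, C6 to O9, and O9 back to C2. So the two nitrogens sit side by side, C2 sits between N7 and O9, and C6 sits between N3 and O9.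

The step drawn here, read from left to right, is a loss of carbon dioxide from a 1,3,4-oxadiazol-2(3H)-one to a nitrile imine.

Two bonds break, and both are ring bonds: C2-O9 and N3-C6. They share no atom, so cutting both splits the ring into two pieces. One piece holds C6, O9 and the carbonyl oxygen, and that is the carbon dioxide. The other piece holds C2, N7 and N3, and that is the open chain of the nitrile imine. No new bond forms between atoms that were apart. C2 keeps the ethyl group and N7 as neighbours and parts from O9. N3 keeps N7 and the methyl group as neighbours and parts from C6. C6 keeps O9 and the carbonyl oxygen. C6-O9 rises to a double bond, so C6 ends up with a double bond to each of its two oxygens. C2-N7 is a ring bond on the left and a triple bond on the right. The reactant is drawn with no formal charges, while the drawn product has a formal positive charge on N7 and a formal negative charge on N3. The ethyl group ends up on the carbon of the triple bond, and the methyl group ends up on the negatively charged nitrogen.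

Counted from the minimum at the reactant end of the path, the energies are electronic, at B3LYP-D3(BJ)/def2-SVP in the gas phase; how far a bond has come is measured by the share made of its change in Wiberg bond order from end to end of the path. The step has a barrier of 54.2 kcal/mol and a reaction energy of +43.2 kcal/mol. At the saddle point C2-O9 measures 2.52 Å (bond order 0.10) and N3-C6 measures 1.67 Å (bond order 0.61). At the saddle point the two breaking bonds have come 70% of their way on the mean; its class, 89 steps computed alike, has a median of 70%, with eight of ten from 68% to 70%: this step lies at the upper edge of that span, within a point of its end. These steps split at their median reaction energy, +38.3 kcal/mol: the less uphill half has its saddle points at a median of 70%, the other half at 69%: within a point of each other: in this class the two halves do not part; this step is of the more uphill half. Over 154 classes computed alike the classes' saddle points lie at a median of 26% in the most downhill third of the classes, by their median reaction energies (-108.0 kcal/mol to -35.0 kcal/mol), of 39% in the middle third and of 51% in the third at the uphill end (-10.0 kcal/mol to +38.3 kcal/mol); this step's class, at +38.3 kcal/mol, stands in the last third; for related steps textbooks know this direction, the more downhill the earlier the saddle point, as the Hammond postulate. Over the steps of this step's class the bond in C2-O9's place is the further along at the saddle point in 99 of every 100, the one in N3-C6's place in 0; in 1 the two are level or no call can be made; in this step C2-O9 is the further along. Eight of ten or more of the steps of this step's class keep within 2 points of its median; allow for as much on a next step of the class.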